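`CCC[C@@:7]1(C)[CH2:8][C:2](=O)[O:3]1>>CCC[C:7](C)=[CH2:8].O=[C:2]=[O:3]`

`COC(=O)c1ccc([C@:7]2(C)[CH2:8][C:2](=O)[O:3]2)cc1>>COC(=O)c1ccc([C:7](C)=[CH2:8])cc1.O=[C:2]=[O:3]`

The two reactions shown share their class: either one, taken from left to right as drawn, is a loss of carbon dioxide from a beta-lactone ([2+2] cycloreversion to an alkene).

A single group differs between the two structures: the propyl member has a propyl group where the 4-(methoxycarbonyl)phenyl member has a 4-(methoxycarbonyl)phenyl group. On the left-hand side, each member is one molecule, a beta-lactone with a four-membered ring. The ring atoms are C7, C8, C2 and O3, in that order. On the right-hand side, each member has two molecules: carbon dioxide, made up of C2, O3 and the carbonyl oxygen of the ring, and an alkene that holds C7 and C8. The drawn change is the same for both members. The C8-C2 bond and the C7-O3 bond are gone on the right-hand side. The bond C8-C7 rises to a double bond, and so does O3-C2. The changed group is attached directly to C7 on both sides of the reaction, and C7 is an atom whose bonds change: a ring carbon on the left-hand side, an alkene carbon on the right-hand side. In the propyl member, the chain of three carbons is bonded to C7 through its end carbon. In the 4-(methoxycarbonyl)phenyl member, a benzene ring is the part bonded to C7, and its ester group stands para to C7, away from the atoms whose bonds change.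

Lower means more negative or less positive, and a lower member is named only where the two differ by more than 1.0 kcal/mol; neither kind of energy has structures of its own: structures and harmonic frequencies are those of B3LYP-D3(BJ)/def2-SVP; only the kind of energy changes; level and medium stay B3LYP-D3(BJ)/def2-SVP and the gas phase; for both members the reaction energy is taken between the separate, relaxed molecules of the two sides, right-hand side less left-hand side; the conditions behind a free energy are an ideal gas at 1 atm for each molecule, and 298.15 K; both reactions split one molecule into two; the entropy gained with the new free motion enters only the free energy, with a minus sign.

In electronic energy the reaction energy of the propyl member is -6.1 kcal/mol and that of the 4-(methoxycarbonyl)phenyl member -8.7 kcal/mol: the 4-(methoxycarbonyl)phenyl member is lower in reaction energy by 2.6 kcal/mol.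

The propyl member has a reaction energy of -20.1 kcal/mol in free energy, the 4-(methoxycarbonyl)phenyl member one of -22.0 kcal/mol: a difference of 1.9 kcal/mol, and the 4-(methoxycarbonyl)phenyl member lies lower.

Subtracting the propyl member's reaction energy from the 4-(methoxycarbonyl)phenyl member's gives the energy of a formal exchange: the 4-(methoxycarbonyl)phenyl member's reaction forwards, the propyl member's backwards.

On going from electronic energy to free energy the reaction energy of the propyl member shifts by -14.0 kcal/mol, the one of the 4-(methoxycarbonyl)phenyl member by -13.3 kcal/mol; with its sign, the difference is -2.6 kcal/mol before and -1.9 kcal/mol after the change, 0.7 kcal/mol apart.

For 196 pairs from 106 reactions of the class, a pair's difference changes by a median of 0.4 kcal/mol, against 13.7 kcal/mol for a reaction energy alone, both as sizes; in eight pairs out of ten the change is 0.7 kcal/mol or less; for the 140 pairs that can be ranked in electronic energy, the ranking in free energy is the same in 133, reversed in none and too close to call in 7; this pair is part of that count.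

Looking ahead to the next pair of this class, no correction is applied: the difference in electronic energy is taken over in free energy, and eight times out of ten that misses by 0.7 kcal/mol or less; of the 140 ranked pairs the ranking survives in 133; one reaction energy alone shifts by 13.7 kcal/mol in the median, at least double the 0.4 kcal/mol of a difference; whether the harmonic treatment is right in itself, these counts do not say.

For this pair the rule is off by 0.7 kcal/mol, a miss within the 0.7 kcal/mol that covers eight pairs in ten; in electronic energy as in free energy, the lower reaction energy belongs to the 4-(methoxycarbonyl)phenyl member.

How often such an estimate holds was counted on some computed cases of the class; for further cases it may hold less often.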